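Look at the two molecules before anything else. The first partner is `N#C[C:6]#[N+:4][O-:2]`: a linear chain in which C6 bears a cyano group, N4 carries the formal positive charge and O2 the formal negative one. The second partner is `C/[CH:9]=[CH:7]\Cl`: an alkene whose C9 bears a methyl group and whose C7 bears a chlorine atom, the two groups on the same side of the double bond.

What can these two do with each other? The ends of the chain, C6 and O2, each take one alkene carbon, and a ring of five atoms closes. You have two ways of pairing the ends. On the chloro-bearing carbon at oxygen path, the new bonds are C6-C9 and O2-C7, and the product is `C[C@@H:9]1[C:6](C#N)=[N:4][O:2][C@@H:7]1Cl`. On the chloro-bearing carbon at carbon path, the new bonds are C6-C7 and O2-C9, and the product is `C[C@@H]1ON=C(C#N)[C@@H]1Cl`. In both products the chlorine and the methyl group stay on neighbouring ring carbons; what differs is which of them stands next to the ring oxygen.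

Which pairing would you bet on from the drawing alone? A forecaster who saw only the structures reasoned that the cyano group makes C6 the electron-seeking end of the chain. It reasoned that the lone pairs of chlorine push density onto the remote carbon C9, while the pull of chlorine through the single bond was thought to drain C7. The methyl group was expected to work the other way, but the forecaster judged that its effect would be the weaker one. C6 should therefore seek C9, and O2 should go to C7. The forecaster argued that the oxygen end would tolerate a substituted carbon better than C6 would. It also thought that a carbon carrying both oxygen and chlorine would be stabilised by an oxygen lone pair leaning into the carbon-chlorine antibonding orbital. The forecaster expected that the chloro-bearing carbon at oxygen path would have the lower barrier.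

Before any energy, the convention: the level is ωB97M-V/def2-TZVP//B3LYP-D3(BJ)/def2-SVP in the gas phase and the energies are given in electronic energy, unless something else is named; a barrier is counted from the separated molecules. As to the two barriers, the blind forecast that the chloro-bearing carbon at oxygen path would have the lower barrier does not hold: the barrier in electronic energy above the separated molecules at ωB97M-V/def2-TZVP//B3LYP-D3(BJ)/def2-SVP in the gas phase on the chloro-bearing carbon at carbon path, 14.9 kcal/mol, and that on the chloro-bearing carbon at oxygen path, 14.8 kcal/mol, are about the same.

How wide is the gap, then? In the calculation, the barrier in electronic energy above the separated molecules at ωB97M-V/def2-TZVP//B3LYP-D3(BJ)/def2-SVP in the gas phase of the chloro-bearing carbon at oxygen path and that of the chloro-bearing carbon at carbon path lie 0.1 kcal/mol apart, which counts as about the same. The geometries were optimised with another functional, and there the barrier in electronic energy above the separated molecules at B3LYP-D3(BJ)/def2-SVP in the gas phase on the chloro-bearing carbon at carbon path, 11.4 kcal/mol, and that on the chloro-bearing carbon at oxygen path, 11.1 kcal/mol, are about the same.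

Now follow each path to its saddle point, where the reacting atoms form a ring of five atoms. One note for what comes next: bond orders are Wiberg bond orders in the IAO basis, at B3LYP-D3(BJ)/def2-SVP. On the oxygen pairing, C6-C9 has made 31% of its change in bond order at the transition state of the chloro-bearing carbon at oxygen path, and O2-C7 has made 20% of its change in bond order. On the carbon pairing, C6-C7 has made 29% of its change in bond order at the transition state of the chloro-bearing carbon at carbon path, and O2-C9 has made 23% of its change in bond order. Set side by side, the mean share of their change in bond order that the two forming bonds have made at the transition state of the chloro-bearing carbon at carbon path, 26%, and that at the transition state of the chloro-bearing carbon at oxygen path, 25%, are about the same. Where along the way do the saddle points lie? The computed bond orders say that the transition state is early in both paths.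

How evenly do the bond changes run within each ring? Here the two saddle points can be told apart: the synchronicity at the transition state of the chloro-bearing carbon at carbon path, 0.88, is larger than that at the transition state of the chloro-bearing carbon at oxygen path, 0.78.

What about the product side? For the two rings, the reaction energy in electronic energy between the separate, relaxed molecules of the two sides at ωB97M-V/def2-TZVP//B3LYP-D3(BJ)/def2-SVP in the gas phase on the chloro-bearing carbon at oxygen path, -52.4 kcal/mol, is lower than that on the chloro-bearing carbon at carbon path, -51.1 kcal/mol.

And the verdict on the fork itself: the chloro-bearing carbon at oxygen path and the chloro-bearing carbon at carbon path lie too close to name a winner.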